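Question: which bonds change between the named atoms in the step `C=[C:7]([CH:9]=O)/[CH:2]=[C:1](/N)[CH3:3]>>C=[C:7]=[CH:2][C:1](N)=[CH2:3].O=[CH2:9]`, and what barrier does the calculation give for it, set beside the steps of its class?

Answer: in the reactant `C=[C:7]([CH:9]=O)/[CH:2]=[C:1](\[CH3:3])N`, C1 bears an amino group and the methyl carbon C3, which holds H3. A double bond joins C1 to C2, and C2 bears one hydrogen. A single bond joins C2 to C7. C7 bears a terminal methylene group through a double bond and the formyl carbon C9 through a single bond. C9 holds its oxygen and one hydrogen. The reactant is therefore a conjugated diene with the amino group on one end and the formyl group on the inner carbon C7. About the double bond between C1 and C2, C3 stands on the same side as C7, and the amino group stands on the opposite side. The path from C3 through C1, C2 and C7 to C9 is a run of five carbon atoms. No atom bears a formal charge as drawn.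

What is called its class here: steps of two public data sets, computed anew, whose bonds form, break and change in order between the same elements and in the same pattern as this one's.

Two bonds break and one forms in this step. C3-H3 breaks and C9-H3 forms, which carries H3 from the methyl carbon to the formyl carbon. C7-C9 breaks in the same step. Three bonds of the chain change order: C3-C1 rises to a double bond, C1-C2 drops to a single bond, and C7-C2 rises to a double bond. At the saddle point the reacting atoms C9, H3, C3, C1, C2 and C7 form a ring of six atoms. Two molecules result. One is formaldehyde, `[CH2:9]=O`, whose carbon C9 now bears two hydrogens. The other is the allene `C=[C:7]=[CH:2][C:1](=[CH2:3])N`, in which C7 bears a double bond to each of its carbon neighbours and C1 bears the amino group and a new methylene end, C3.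

Both barriers are electronic energies in the gas phase, counted from the minimum at the reactant end of the path, on geometries from B3LYP-D3(BJ)/def2-SVP. Between B3LYP/def2-SVP and B3LYP-D3(BJ)/def2-SVP this step's barrier moves by -1.1 kcal/mol: from 69.5 kcal/mol to 68.4 kcal/mol. Over 30 steps of the class, computed alike, that change has a median of -1.1 kcal/mol; its middle eight tenths run from -1.5 kcal/mol to -0.6 kcal/mol: this step lies inside that span. A next step of this class computed alike: its barrier at B3LYP/def2-SVP plus the class's median, give or take 0.5 kcal/mol, is what to expect at B3LYP-D3(BJ)/def2-SVP: it held in eight of ten or more of these steps. On this step itself 69.5 kcal/mol with the median added gives 68.4 kcal/mol, 0.0 kcal/mol from the 68.4 kcal/mol at B3LYP-D3(BJ)/def2-SVP: within that allowance; taken as it is, the barrier at B3LYP/def2-SVP misses that at B3LYP-D3(BJ)/def2-SVP by 1.1 kcal/mol; this step is itself among the 30 steps counted.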